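`C=C/[CH:3]=[C:2](c1cccc(F)c1)\[CH:7]=[CH:8]/[CH3:5]>>C=C[CH2:3]/[C:2](c1cccc(F)c1)=[CH:7]\[CH:8]=[CH2:5]`

`C=C/[CH:3]=[C:2](CC)\[CH:7]=[CH:8]/[CH3:5]>>C=C[CH2:3]/[C:2](CC)=[CH:7]\[CH:8]=[CH2:5]`

The pair shown is made of two reactions of a single class: from left to right as drawn, a [1,5]-sigmatropic hydrogen shift each time.

One thing separates the two drawings: the group on C2, a 3-fluorophenyl ring in the 3-fluorophenyl member and an ethyl group in the ethyl member. On the left-hand side of each reaction stands an open-chain triene. A vinyl group sits on C3, C3 is double-bonded to C2, C2 is singly bonded to C7, C7 is double-bonded to C8, and C8 carries C5, a methyl end that holds H5. On the right-hand side stands an isomeric open-chain triene. There C3 is a saturated carbon holding the former H5, and C5 is a methylene end. The right-hand side has the H5-C3 bond, which the left-hand side lacks, and the H5-C5 bond is gone. C2-C3 drops to a single bond, and C8-C7 drops to a single bond. C7-C2 rises to a double bond, and C5-C8 rises to a double bond. The changed group sits on C2, an atom whose bonds change. On the left-hand side C2 holds it at the double bond to C3; on the right-hand side, at the double bond to C7. C2 is next to C3 and three bonds from C5 on both sides.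

Reactants and products keep the structures optimised at B3LYP-D3(BJ)/def2-SVP, at whichever level their energy is computed; either member's reaction energy is a difference between the reactant and the product, each at its lowest located minimum: right-hand side less left-hand side; only the level changes; the reaction energies stay electronic and in the gas phase; a difference of 1.0 kcal/mol or less is too close to call; above that, the lower reaction energy is the more negative or less positive one.

At B3LYP-D3(BJ)/def2-SVP the 3-fluorophenyl member shows a reaction energy of 5.7 kcal/mol, the ethyl member one of 4.3 kcal/mol: the ethyl member is lower in reaction energy by 1.4 kcal/mol.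

At ωB97M-V/def2-TZVP, 4.1 kcal/mol is computed as the reaction energy of the 3-fluorophenyl member, 3.3 kcal/mol as that of the ethyl member; the two differ by 0.8 kcal/mol: too close to call.

The difference, the ethyl member's reaction energy less the 3-fluorophenyl member's, is itself a reaction energy: that of a formal exchange, the ethyl member's reaction run forwards and the 3-fluorophenyl member's run backwards.

Between B3LYP-D3(BJ)/def2-SVP and ωB97M-V/def2-TZVP the shifts in reaction energy are -1.6 kcal/mol for the 3-fluorophenyl member, -1.0 kcal/mol for the ethyl member; the difference was -1.4 kcal/mol and becomes -0.8 kcal/mol: a change of 0.6 kcal/mol.

In this class, where 146 pairs of 105 reactions are counted, by size, reaction energies shift by 1.9 kcal/mol in the median and differences change by 0.7 kcal/mol; eight in ten differences change by no more than 1.6 kcal/mol; 81 pairs can be ranked at B3LYP-D3(BJ)/def2-SVP, and at ωB97M-V/def2-TZVP the ranking is unchanged in 57, reversed in none and lost, as too close, in 24; this pair is part of that count.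

If a further pair from the class is to be judged, carry the difference at B3LYP-D3(BJ)/def2-SVP over unchanged; eight times out of ten the difference at ωB97M-V/def2-TZVP lies within 1.6 kcal/mol of that; in 57 of the 81 ranked pairs the lower member stays the same; for a single reaction energy the median shift is 1.9 kcal/mol, two times the difference's 0.7 kcal/mol or more; the counts compare one setting with the other and give no verdict on either level.

Carried over unchanged, this pair's difference would be off by 0.6 kcal/mol, within the 1.6 kcal/mol allowed; the ranking that can be given at B3LYP-D3(BJ)/def2-SVP, with the ethyl member lower, is too close to call at ωB97M-V/def2-TZVP.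

How often such an estimate holds was counted on some computed cases of the class; for further cases it may hold less often.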